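The isopropoxy member starts from `CC(C)O/[CH:9]=[CH:4]/[CH2:5][B:8](Cl)Cl`: a dichloroboryl group on C5, then the C4-C9 double bond, and an isopropoxy group on C9. The trimethylsilyl member starts from `C[Si](C)(C)/[CH:9]=[CH:4]/[CH2:5][B:8](Cl)Cl`, with the same boron end and a trimethylsilyl group on C9. Nothing else differs between the two drawings.

What must happen to these molecules? The step is drawn as `CC(C)O/[CH:9]=[CH:4]/[CH2:5][B:8](Cl)Cl>>CC(C)O[C@@H:9]([CH:4]=[CH2:5])[B:8](Cl)Cl`, and the trimethylsilyl member runs the same way. B8-C9 forms and B8-C5 breaks in the same step. C4-C9 drops to a single bond and C5-C4 rises to a double bond. The changed group stands on C9, an atom that gains a bond.

What should the group on C9 do to the barrier? The forecaster reasoned that the barrier would depend on how that group treats a carbon taking on a bond to boron and some carbanion character. It expected the isopropoxy group to lose its conjugation with the double bond on the way to the transition state. The forecaster argued that the oxygen lone pair would sit badly on a carbon gaining negative character, and it expected a raised barrier as a result. The trimethylsilyl group should give up only weak conjugation, and silicon should support negative character on the carbon next to it. The forecaster concluded that the trimethylsilyl member would have the lower barrier, and it guessed a figure for the gap between the two.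

What follows is electronic energy at ωB97M-V/def2-TZVP on geometries from B3LYP-D3(BJ)/def2-SVP in the gas phase wherever nothing else is named, with each barrier counted from the reactant at its lowest located minimum. On the direction of the effect, the blind forecast that the trimethylsilyl member would have the lower barrier holds: the barrier in electronic energy above the reactant at its lowest located minimum at ωB97M-V/def2-TZVP//B3LYP-D3(BJ)/def2-SVP in the gas phase for the isopropoxy member, 26.8 kcal/mol, is higher than that for the trimethylsilyl member, 19.0 kcal/mol. In the calculation, the barrier in electronic energy above the reactant at its lowest located minimum at ωB97M-V/def2-TZVP//B3LYP-D3(BJ)/def2-SVP in the gas phase of the isopropoxy member lies 7.8 kcal/mol above that of the trimethylsilyl member. The blind forecast of 5.0 kcal/mol for the gap by which the trimethylsilyl member would lie below the other, both barriers taken in electronic energy above the reactant at its lowest located minimum at ωB97M-V/def2-TZVP//B3LYP-D3(BJ)/def2-SVP in the gas phase, came out 2.8 kcal/mol too small.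

What do the two transition states look like? Bond orders are Wiberg bond orders in the IAO basis and charges are IAO charges, at B3LYP-D3(BJ)/def2-SVP. Take B8-C9, the bond that ends on the changed carbon, and set it beside B8-C5, the bond that leaves the other end of the chain. B8-C9 is further along than B8-C5 at the transition state of the isopropoxy member, and at the transition state of the trimethylsilyl member, B8-C5 is less advanced than B8-C9. The two members are about the same in the charge on C5 and the synchronicity, all at the transition state.

Which atoms do differ? The carbon carrying the group comes next: in the calculation, the charge on C9 at the transition state of the isopropoxy member, 0.00 e, is more positive than that at the transition state of the trimethylsilyl member, -0.47 e. At the migrating boron, the charge on B8 at the transition state of the isopropoxy member, 0.11 e, is more negative than that at the transition state of the trimethylsilyl member, 0.14 e.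

Where does each path end, and where on it does the saddle point stand? The product drawn for the isopropoxy member is `[CH2:5]=[CH:4][C@H:9](OC(C)C)[B:8](Cl)Cl`, and the trimethylsilyl member gives `[CH2:5]=[CH:4][C@H:9]([B:8](Cl)Cl)[Si](C)(C)C`; in each, C9 bears both its group and B8. For the two reaction energies, the calculation has it that the reaction energy in electronic energy between the reactant and the product, each at its lowest located minimum at ωB97M-V/def2-TZVP//B3LYP-D3(BJ)/def2-SVP in the gas phase for the isopropoxy member, 8.9 kcal/mol, is higher than that for the trimethylsilyl member, -4.9 kcal/mol. Along the path, the transition state of the isopropoxy member is late, and the transition state of the trimethylsilyl member is central.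

How far have the two bonds come on average? The mean share of their change in bond order that the two forming and breaking bonds have made at the transition state of the trimethylsilyl member, 50%, is smaller than that at the transition state of the isopropoxy member, 61%. Does that share go along with the barrier in this pair?

In this pair the lower barrier in electronic energy above the reactant at its lowest located minimum at ωB97M-V/def2-TZVP//B3LYP-D3(BJ)/def2-SVP in the gas phase goes with the smaller mean share of their change in bond order that the two forming and breaking bonds have made at the transition state.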